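Which way round does the nitrone `C=[N+]([O-])C1CC1` add across the alkyne `C#CCN(C)C(C)=O`, and how do the two transition states compare?

In `C1CC1[N+:4](=[CH2:6])[O-:2]` the nitrogen N4 carries a cyclopropyl group and stands between the two reacting ends, the methylene carbon C6 and the oxygen O2. The formal charges are plus on N4 and minus on O2. In `CC(=O)N(C)C[C:1]#[CH:8]` the triple bond joins C8, a terminal carbon bearing one hydrogen, to C1, which carries a methylene group linked to the nitrogen of an amide. That amide nitrogen also bears a methyl group and an acetyl group.

Two orientations are open, and each product holds a five-membered ring. One orientation is the substituted carbon at oxygen path: `C1CC1[N+:4](=[CH2:6])[O-:2].CC(=O)N(C)C[C:1]#[CH:8]>>CC(=O)N(C)C[C:1]1=[CH:8][CH2:6][N:4](C2CC2)[O:2]1`. Here C6-C8 forms and O2-C1 forms, and the ring of `CC(=O)N(C)CC1=CCN(C2CC2)O1` closes. The other orientation is the substituted carbon at carbon path: `C1CC1[N+:4](=[CH2:6])[O-:2].CC(=O)N(C)C[C:1]#[CH:8]>>CC(=O)N(C)C[C:1]1=[CH:8][O:2][N:4](C2CC2)[CH2:6]1`. Here C6-C1 forms and O2-C8 forms, and the ring of `CC(=O)N(C)C[C:1]1=[CH:8][O:2][N:4](C2CC2)[CH2:6]1` closes. On both paths C6-N4 drops to a single bond, and the triple bond of the alkyne becomes a double bond.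

The forecaster reasoned that the side chain would bias the two alkyne carbons only weakly. The forecaster thought that the decision would rest mainly on how the reactants could approach. The forecaster judged that C6 would be the end of the dipole hardest to reach, next to the cyclopropyl group on N4. The forecaster expected that C1 at oxygen would keep the side chain away from that group. The forecaster argued that the rival orientation would press the side chain against C6 and the cyclopropyl group. The forecaster also thought that oxygen would prefer the substituted alkyne carbon, and that C6 would bond best to the terminal one. The forecaster expected that the substituted carbon at oxygen path would have the lower barrier, and the forecaster reasoned that the gap would be small since the substituent would stand distant from the triple bond, a mistaken premise, as the side chain is bonded directly to C1, with its amide nitrogen only a methylene group away.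

Unless something else is named, barriers are counted from the separated molecules and given in electronic energy, in the gas phase, at ωB97M-V/def2-TZVP//B3LYP-D3(BJ)/def2-SVP. The blind forecast that the substituted carbon at oxygen path would have the lower barrier holds: the barrier in electronic energy above the separated molecules at ωB97M-V/def2-TZVP//B3LYP-D3(BJ)/def2-SVP in the gas phase on the substituted carbon at oxygen path, 9.5 kcal/mol, is lower than that on the substituted carbon at carbon path, 13.7 kcal/mol. As to the size of the gap, the blind forecast of 2.0 kcal/mol for the gap by which the substituted carbon at oxygen path would lie below the other, both barriers taken in electronic energy above the separated molecules at ωB97M-V/def2-TZVP//B3LYP-D3(BJ)/def2-SVP in the gas phase, came out 2.2 kcal/mol too small.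

Each path now goes to its transition state, where the reacting atoms form a ring of five atoms. Bond orders are Wiberg bond orders in the IAO basis and charges are IAO charges, at B3LYP-D3(BJ)/def2-SVP. The transition state is early in both paths. The two forming bonds measure 2.14 Å for C6-C8 and 2.17 Å for O2-C1 at the transition state of the substituted carbon at oxygen path. At the other saddle point the corresponding bonds measure 2.21 Å for C6-C1 and 2.08 Å for O2-C8 at the transition state of the substituted carbon at carbon path. C6-C1 and O2-C8 are about equally far along at the transition state of the substituted carbon at carbon path.

For the distance between the two saddle points on the energy scale, the barrier in electronic energy above the separated molecules at ωB97M-V/def2-TZVP//B3LYP-D3(BJ)/def2-SVP in the gas phase of the substituted carbon at carbon path lies 4.2 kcal/mol above that of the substituted carbon at oxygen path. The substituted carbon at oxygen path is favoured over the substituted carbon at carbon path, of the paths computed. Beside these stands another pair of barriers: the barrier in electronic energy above the separated molecules at B3LYP-D3(BJ)/def2-SVP in the gas phase on the substituted carbon at oxygen path, 4.3 kcal/mol, is lower than that on the substituted carbon at carbon path, 8.9 kcal/mol. The two ring products have their own energies, and the reaction energy in electronic energy between the separate, relaxed molecules of the two sides at ωB97M-V/def2-TZVP//B3LYP-D3(BJ)/def2-SVP in the gas phase on the substituted carbon at oxygen path, -54.9 kcal/mol, is lower than that on the substituted carbon at carbon path, -51.9 kcal/mol.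

The charges at the two saddle points come next. For the methylene carbon, the charge on C6 at the transition state of the substituted carbon at oxygen path, -0.18 e, and that at the transition state of the substituted carbon at carbon path, -0.20 e, are about the same. For the oxygen, the charge on O2 at the transition state of the substituted carbon at oxygen path, -0.46 e, is more negative than that at the transition state of the substituted carbon at carbon path, -0.42 e.

Does the charge on O2 at the transition state go along with the barrier here?

In this pair the lower barrier in electronic energy above the separated molecules at ωB97M-V/def2-TZVP//B3LYP-D3(BJ)/def2-SVP in the gas phase goes with the more negative charge on O2 at the transition state.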